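`C[N:1]([C:2](c1ccncc1)=[O:5])[SiH:9](C)C`

Si9-O5 has to form and Si9-N1 has to break. N1-C2 rises to a double bond, and C2-O5 drops to a single bond. All four of these bonds run among just four atoms: Si9, N1, C2 and O5. The reaction as drawn is `C[N:1]([C:2](c1ccncc1)=[O:5])[SiH:9](C)C>>C/[N:1]=[C:2](\c1ccncc1)[O:5][SiH:9](C)C`. The step drawn here, read from left to right, is a 1,3-shift of a silyl group from nitrogen to oxygen.

Read the left side of the arrow atom by atom. N1 carries a methyl group, the carbonyl carbon C2 and the silicon Si9. Si9 carries one hydrogen and two methyl groups. C2 holds O5 through a double bond and, as its third partner, a pyridine ring, joined through the ring carbon opposite the ring nitrogen.

On the right side of the arrow the same groups are arranged differently. Si9, with its hydrogen and its two methyl groups, now stands on O5, and O5 is singly bonded to C2. N1 keeps its methyl group and is doubly bonded to C2. The pyridine ring stays on C2, and none of its bonds is among those that change. N1 and O5 are both attached to C2, so the silicon group moves between two atoms that share one neighbour.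

Several things are open. Where on the path does the transition state lie, and how high is it? Do the two bonds at silicon change together or one after the other? And how does the product end of the path stand against the reactant end?

Heights and bond orders need their terms fixed at this point. Barriers are counted from the minimum at the reactant end of the path; unless something else is named they are given in electronic energy, in the gas phase, at B3LYP-D3(BJ)/def2-SVP. The bond orders are of Wiberg's kind, in the IAO basis.

Where does the transition state lie? The transition state comes at 41% of the stretch of the path in which the bonds change. Judged by how far the bond changes have come, the transition state is central. The place to look in the molecule is at silicon, where Si9 has one distance to O5 and one to N1, and each of these bonds has its order. 41% into the stretch of the path in which the bonds change, the electronic energy at B3LYP-D3(BJ)/def2-SVP in the gas phase stands at 14.9 kcal/mol above the minimum at the reactant end of the path; Si9-O5 is 2.00 Å long (bond order 0.40), Si9-N1 is 2.02 Å long (0.47).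

How high is the climb? The calculation finds a barrier of 14.9 kcal/mol in electronic energy above the minimum at the reactant end of the path at B3LYP-D3(BJ)/def2-SVP in the gas phase, with a barrier of 13.4 kcal/mol in electronic energy above the minimum at the reactant end of the path at ωB97M-V/def2-TZVP//B3LYP-D3(BJ)/def2-SVP in the gas phase right beside it.

Do the two bonds at silicon change together or one after the other? Each bond has its own mark on the same stretch of the path. Si9-O5 reaches half of its change at 39% of the stretch of the path in which the bonds change, and Si9-N1 reaches half of its change at 48% of that stretch. Along the path the bonds change in one stage.

What remains is the far part of the stretch, past the saddle point. The atoms to watch are the same three, Si9, O5 and N1, and the two distances from silicon are again the thing to read. 98% into the stretch of the path in which the bonds change, the electronic energy at B3LYP-D3(BJ)/def2-SVP in the gas phase stands at 5.7 kcal/mol above the minimum at the reactant end of the path; Si9-O5 is 1.75 Å long (bond order 0.68), Si9-N1 is 2.62 Å long (0.09). At 98% of that stretch the path is not yet at its end: the energy there lies 2.5 kcal/mol above the minimum at the product end of the path. The step comes out with a 3.2 kcal/mol reaction energy in electronic energy between the minima at the two ends of the path at B3LYP-D3(BJ)/def2-SVP in the gas phase.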